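`CN(C)c1c[cH:8][cH:5][cH:11][c:6]1[O:10][CH2:7][CH:2]=[CH2:4]`

Two bonds carry this step: C11-C4 forms and O10-C7 breaks. The reactant `[CH2:4]=[CH:2][CH2:7][O:10][c:6]1[cH:11][cH:5][cH:8]cc1N(C)C` is an allyl ether of a benzene ring, with the oxygen O10 on ring carbon C6 and a dimethylamino group on the neighbouring ring carbon. The full step, with its labels, is `CN(C)c1c[cH:8][cH:5][cH:11][c:6]1[O:10][CH2:7][CH:2]=[CH2:4]>>CN(C)C1=C[CH:8]=[CH:5][C@H:11]([CH2:4][CH:2]=[CH2:7])[C:6]1=[O:10]`.

What else has to change in the drawing? C6-O10 rises to a double bond, so the ether oxygen ends as a carbonyl oxygen. In the allyl chain C7-C2 rises to a double bond and C2-C4 drops to a single bond, so the chain is now held by its other end. C11 keeps its hydrogen and takes up C4. The product `[CH2:7]=[CH:2][CH2:4][C@H:11]1[CH:5]=[CH:8]C=C(N(C)C)[C:6]1=[O:10]` is a cyclohexadienone in which C11 bears four single bonds.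

Which atoms make up the reacting ring at the saddle point? Six of the eight labelled atoms form it: C11, C6, O10, C7, C2 and C4. Its shape is a boat. C5 and C8 lie outside this ring, and a bond that changes lies out there with them.

At which level was the geometry found? The saddle point and the minima on both sides were optimised at B3LYP-D3(BJ)/def2-SVP in the gas phase; every other level is a single point on those structures. For what comes next, energies are given in electronic energy at B3LYP-D3(BJ)/def2-SVP in the gas phase, unless something else is named, and a barrier is counted from the reactant at its lowest located minimum.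

How high is the barrier, and what does a change of level do to it? These are the open questions, and the shifts come before the barriers themselves.

What happens when the same method is paired with the other basis set? In the calculation, going from B3LYP-D3(BJ)/def2-SVP to B3LYP-D3(BJ)/def2-TZVP//B3LYP-D3(BJ)/def2-SVP, in electronic energy in the gas phase, lowers the barrier, counted from the reactant at its lowest located minimum, by 1.6 kcal/mol.

What of the two levels that share the next method? For one of them, going from B3LYP-D3(BJ)/def2-SVP to M06-2X/6-311+G(d,p)//B3LYP-D3(BJ)/def2-SVP, in electronic energy in the gas phase, raises the barrier, counted from the reactant at its lowest located minimum, by 9.6 kcal/mol. For its partner, going from B3LYP-D3(BJ)/def2-SVP to M06-2X/def2-TZVP//B3LYP-D3(BJ)/def2-SVP, in electronic energy in the gas phase, raises the barrier, counted from the reactant at its lowest located minimum, by 10.9 kcal/mol.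

One level remains. Here going from B3LYP-D3(BJ)/def2-SVP to ωB97X-D/6-311+G(d,p)//B3LYP-D3(BJ)/def2-SVP, in electronic energy in the gas phase, raises the barrier, counted from the reactant at its lowest located minimum, by 7.2 kcal/mol.

Where do the barriers themselves stand, in this same order of levels? The answer is that, with the saddle point and the minima on both sides kept as optimised at B3LYP-D3(BJ)/def2-SVP, the barrier in electronic energy above the reactant at its lowest located minimum in the gas phase comes to 33.1 kcal/mol at B3LYP-D3(BJ)/def2-SVP, 31.5 kcal/mol at B3LYP-D3(BJ)/def2-TZVP, 42.8 kcal/mol at M06-2X/6-311+G(d,p), 44.0 kcal/mol at M06-2X/def2-TZVP and 40.3 kcal/mol at ωB97X-D/6-311+G(d,p).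

And how does the product lie relative to the reactant? The geometry's own level yields a 5.8 kcal/mol reaction energy in electronic energy between the separate, relaxed molecules of the two sides at B3LYP-D3(BJ)/def2-SVP in the gas phase. With the other basis set the computed value is a 5.1 kcal/mol reaction energy in electronic energy between the separate, relaxed molecules of the two sides at B3LYP-D3(BJ)/def2-TZVP//B3LYP-D3(BJ)/def2-SVP in the gas phase. The next two levels come to a 6.4 kcal/mol reaction energy in electronic energy between the separate, relaxed molecules of the two sides at M06-2X/6-311+G(d,p)//B3LYP-D3(BJ)/def2-SVP in the gas phase and an 8.1 kcal/mol reaction energy in electronic energy between the separate, relaxed molecules of the two sides at M06-2X/def2-TZVP//B3LYP-D3(BJ)/def2-SVP in the gas phase. The remaining single point leaves a 3.2 kcal/mol reaction energy in electronic energy between the separate, relaxed molecules of the two sides at ωB97X-D/6-311+G(d,p)//B3LYP-D3(BJ)/def2-SVP in the gas phase.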